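`C=C/[CH:1]=[N+:3](/C)[O-:4].C/[CH:8]=[CH:2]/C(F)(F)F>>C=C[C@H:1]1[N:3](C)[O:4][C@H:8](C)[C@H:2]1C(F)(F)F`

`C=C/[CH:1]=[N+:3](/C)[O-:4].CO/[CH:2]=[CH:8]/C>>C=C[C@@H:1]1[N:3](C)[O:4][C@@H:8](C)[C@@H:2]1OC`

As drawn, from left to right, either reaction is a 1,3-dipolar cycloaddition of a nitrone to an alkene.

The trifluoromethyl member and the methoxy member start from the same nitrone. In this molecule, C1 is double-bonded to N3 and carries a vinyl group, N3 carries a methyl group and the formal positive charge, and O4 carries the formal negative charge. The partner of the nitrone in each member is an open-chain alkene with the double bond C2-C8 and a methyl group on C8. In both reactions, two bonds form: C1-C2 and O4-C8. C1-N3 drops to a single bond, C2-C8 drops to a single bond, and no bond breaks as drawn. The one group that is changed sits on C2: a trifluoromethyl group, attached through its carbon, in the trifluoromethyl member, and a methoxy group, attached through its oxygen, in the methoxy member. C2 is itself a reacting atom, the one that gains the new bond to C1. Each product is an isoxazolidine, a neutral saturated ring of five atoms linked in the sequence C1, N3, O4, C8, C2. The vinyl group stays on C1, one methyl group on N3, the other on C8, and the changed group on C2.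

The level and the medium stay the same throughout: B3LYP-D3(BJ)/def2-SVP, in the gas phase; each structure is optimised at B3LYP-D3(BJ)/def2-SVP, and the harmonic frequencies are computed on it at the same level; gaps of 1.0 kcal/mol or less are left uncalled; both members' barriers are counted from the separated molecules; the zero-point-corrected energy is the electronic energy plus the zero-point energy of the harmonic vibrations. Each member's transition state is the endo one; the exo paths are not compared here. Endo and exo go by the alkene's methyl group here, and not by its trifluoromethyl or ether group.

In electronic energy, the trifluoromethyl member has a barrier of 10.8 kcal/mol and the methoxy member one of 19.5 kcal/mol; the trifluoromethyl member's is the lower by 8.7 kcal/mol.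

The barriers in the zero-point-corrected energy are 12.2 kcal/mol for the trifluoromethyl member and 20.7 kcal/mol for the methoxy member: the two lie 8.5 kcal/mol apart, and the trifluoromethyl member has the lower barrier.

With the change of the kind of energy the trifluoromethyl member's barrier moves by +1.4 kcal/mol and the methoxy member's by +1.2 kcal/mol; the methoxy member's barrier less the trifluoromethyl member's makes a gap of +8.7 kcal/mol before the change and of +8.5 kcal/mol after, a move of 0.2 kcal/mol.

Over 348 counted pairs, made of 443 reactions of this class, the median size of a barrier's move is 1.5 kcal/mol, that of a gap's move 0.2 kcal/mol; 0.5 kcal/mol or less is the move of eight gaps in ten; of the 252 pairs with a called gap in electronic energy the order is the same in the zero-point-corrected energy for 241, the other way round for none and too close to call for 11; this pair is one of those counted.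

If a further pair of this class is in question, the estimate of the gap in the zero-point-corrected energy is the gap in electronic energy, to within 0.5 kcal/mol in eight cases of ten; against a gap's 0.2 kcal/mol, a barrier's own median move is 1.5 kcal/mol: twice as much or more; these numbers are on the change of the kind of energy alone, not on how true the harmonic treatment is.

This pair's gap moves by 0.2 kcal/mol, within the allowance of 0.5 kcal/mol; the order of the two holds, with the trifluoromethyl member the lower in electronic energy as in the zero-point-corrected energy.

How often such an estimate holds was counted on some computed cases of the class; for further cases it may hold less often.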